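`COC[NH2+:4][BH3-:7].CC(C)(Br)[CH:9]=[O:8]`

How do two hydrogens get from the amine borane onto the carbonyl group in this reaction, and how high is the way across?

Two bonds have to be made, H4-O8 and H7-C9, and two have to be broken, H4-N4 and B7-H7, in the reaction as drawn: `COC[NH2+:4][BH3-:7].CC(C)(Br)[CH:9]=[O:8]>>COC[NH:4][BH2:7].CC(C)(Br)[CH2:9][OH:8]`. The step drawn here, read from left to right, is a transfer of two hydrogens from an amine borane to a carbonyl group.

Read the left-hand side with care. In the amine borane, N4 carries the methoxymethyl group, two hydrogens and B7, and H4 is one of those two hydrogens. B7 carries three hydrogens besides N4, and H7 is one of them. N4 is drawn with a positive formal charge and B7 with a negative one. In the second molecule, C9 carries one hydrogen, a double bond to O8 and a carbon that holds two methyl groups and a bromine atom.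

On the right-hand side, the former H4 sits on O8 and the former H7 sits on C9, so C9-O8 drops to a single bond. N4 and B7 are still joined, each drawn without a formal charge, N4 with one hydrogen and B7 with two. The bromine atom and the methoxymethyl group stay where they are. Six named atoms are involved: H4, N4, H7, B7, O8 and C9. H4 has to go from a nitrogen to an oxygen and H7 from a boron to a carbon, in the same step.

What is open is where the transition state stands and how the four bonds change against one another. Let us follow the path from the reactant end, with two conventions settled. Unless the sentence names something else, read every energy as electronic energy at B3LYP-D3(BJ)/def2-SVP in the gas phase and every barrier as measured from the complex of the two partners. By bond order is meant the Wiberg bond order in the IAO basis, by charge the IAO charge.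

Now take H4, with its distances to O8 and N4, and H7, with its distances to C9 and B7. Once 24% of the stretch of the path in which the bonds change lies behind, the electronic energy at B3LYP-D3(BJ)/def2-SVP in the gas phase has come to 4.2 kcal/mol above the complex of the two partners; H4-O8 measures 1.65 Å (bond order 0.11), H7-C9 measures 1.83 Å (0.13), H4-N4 measures 1.05 Å (0.77), B7-H7 measures 1.25 Å (0.82).

Where does the transition state lie on this stretch? The transition state comes at 46% of the stretch of the path in which the bonds change. How high is it? The calculation finds a barrier of 5.9 kcal/mol in electronic energy above the complex of the two partners at B3LYP-D3(BJ)/def2-SVP in the gas phase. Beside it stands a barrier of 9.4 kcal/mol in electronic energy above the complex of the two partners at ωB97M-V/def2-TZVP//B3LYP-D3(BJ)/def2-SVP in the gas phase. The path has a single stage.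

How far have the four bonds come at that saddle point? At the transition state the four forming and breaking bonds stand, on average, at 32% of their change in bond order; under 40% counts as early and over 60% as late, so it is early; the per cent of the stretch measures something else, the place on the way. Which of the two breaking bonds has come further there, B7-H7 or H4-N4? B7-H7 is further along than H4-N4 at the transition state.

Now to the order of events. Do H4-O8 and H4-N4, the two bonds at H4, change as a pair or one after the other? Along the path H4-O8 and H4-N4 change together. And H7: where do its two bonds pass the midpoint of their change? B7-H7 reaches half of its change at 49% of the stretch of the path in which the bonds change, and H7-C9 reaches half of its change at 50% of that stretch.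

The atoms to watch now are O8 and C9, which take up H4 and H7. Once 74% of the stretch of the path in which the bonds change lies behind, the electronic energy at B3LYP-D3(BJ)/def2-SVP in the gas phase has come to 12.2 kcal/mol below the complex of the two partners; H4-O8 measures 0.98 Å (bond order 0.74), H7-C9 measures 1.12 Å (0.82), H4-N4 measures 1.68 Å (0.12), B7-H7 measures 1.71 Å (0.12). At 74% of that stretch the path is not yet at its end: the energy there lies 12.0 kcal/mol above the minimum at the product end of the path. The step as drawn carries a -24.2 kcal/mol reaction energy in electronic energy between the minima at the two ends of the path at B3LYP-D3(BJ)/def2-SVP in the gas phase.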